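`C/[N:8]=[N+:3](\C)[N-:2]C1CCC1.Cl[C:9]#[CH:5]>>C[N:8]1[N:3](C)[N:2](C2CCC2)[C:9](Cl)=[CH:5]1`

`C/[N:8]=[N+:3](\C)[N-:2]C(=O)C(F)(F)F.Cl[C:9]#[CH:5]>>C[N:8]1[N:3](C)[N:2](C(=O)C(F)(F)F)[C:9](Cl)=[CH:5]1`

The two reactions drawn here belong to one class: read from left to right, each is a 1,3-dipolar cycloaddition of an azimine to an alkyne.

What stays the same in both reactions is the alkyne, chloroacetylene, with chlorine on C9 and hydrogen on C5, and the chain of three nitrogen atoms that meets it. That chain runs N8, N3, N2: N8 carries a methyl group and is double-bonded to N3, N3 carries a second methyl group and a positive formal charge, and N2 carries a negative formal charge. In both the cyclobutyl member and the trifluoroacetyl member, two bonds form, N8-C5 and N2-C9, and no bond breaks. The N8-N3 bond drops to a single bond, and the C5-C9 triple bond becomes a double bond. The one group that is changed stands on N2, an atom that gains a bond: the cyclobutyl member has a four-membered carbon ring joined there through one ring carbon, and the trifluoroacetyl member has a carbonyl carbon joined there, which bears a trifluoromethyl group. Each product is a neutral five-membered ring of N8, N3, N2, C9 and C5, with a methyl group on N8 and on N3, the changed group on N2, chlorine on C9 and hydrogen on C5.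

Which barrier is the lower is said only for gaps over 1.0 kcal/mol; all barriers here are electronic energies from one level, B3LYP-D3(BJ)/def2-SVP; the geometries come from the gas phase for both media; both members' barriers are counted from the separated molecules. The cyclobutyl member's barrier stands at 12.2 kcal/mol and the trifluoroacetyl member's at 8.3 kcal/mol in the gas phase; between the two lies a gap of 3.9 kcal/mol, the trifluoroacetyl member being the lower. In a conductor-like polarizable continuum model of toluene, the cyclobutyl member has a barrier of 13.5 kcal/mol and the trifluoroacetyl member one of 10.6 kcal/mol; the gap is 2.9 kcal/mol, and the lower barrier is the trifluoroacetyl member's. The barriers move by +1.3 kcal/mol for the cyclobutyl member and by +2.3 kcal/mol for the trifluoroacetyl member between the gas phase and the conductor-like model of toluene; the trifluoroacetyl member's barrier less the cyclobutyl member's makes a gap of -3.9 kcal/mol before the change and of -2.9 kcal/mol after, a move of 1.0 kcal/mol. With 532 pairs of 359 reactions of this class counted, a gap moves by 0.6 kcal/mol in the median where a barrier moves by 2.0 kcal/mol (sizes alone), and by 1.2 kcal/mol or less in eight pairs of ten; where the gap is called in the gas phase, in 355 pairs, the order holds in the conductor-like model of toluene in 325, turns in 2 and is too close to call in 28; this pair is among those counted. If a further pair of this class is in question, what the gap is in the gas phase serves as the estimate in the conductor-like model of toluene, and eight of ten stay within 1.2 kcal/mol of that; a single barrier is another matter: its median move, 2.0 kcal/mol, is at least twice the gap's, 0.6 kcal/mol; these numbers are on the change of medium alone, not on how true the continuum model is. This pair's own move of the gap, 1.0 kcal/mol, lies within the 1.2 kcal/mol that covers eight cases of ten; the trifluoroacetyl member has the lower barrier in the gas phase and in the conductor-like model of toluene alike: the order holds.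

How often such an estimate holds was counted on some computed cases of the class; for further cases it may hold less often.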